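The reactant `C[C:3](=[O:5])[C:8](=O)[CH:4]=[O:9]` is a chain of three neighbouring carbonyl groups. C3 bears a methyl group and the carbonyl oxygen O5. C8 is the middle carbonyl carbon, bonded to C3 on one side and to C4 on the other. C4 is the aldehyde carbon and carries O9 and a hydrogen atom. The product `[CH-:4]=[O+:9][C@@:3]1(C)[O:5][C:8]1=O` is built otherwise: C3, O5 and C8 make up a ring of three atoms in which C8 keeps its own carbonyl oxygen, and C3 holds the methyl group and O9. As drawn, O9 has a positive formal charge and C4 a negative one. With labels the step reads `C[C:3](=[O:5])[C:8](=O)[CH:4]=[O:9]>>C[C@:3]1([O+:9]=[CH-:4])[O:5][C:8]1=O`. Comparing the two structures shows which bonds must change. O5-C8 forms and closes the small ring. C3-O9 forms and ties the aldehyde oxygen to the carbon that bears the methyl group. C8-C4 breaks, so the aldehyde carbon stays attached through O9 alone. C3-O5 drops to a single bond. At the saddle point the reacting atoms form a ring of five atoms. Two bonds form and one breaks in the same step, and the product is drawn with separated charges. How high is the barrier of such a step, and how large is the energy difference between the two ends of the path? How far does each number depend on the level at which it is evaluated? One convention comes before any energy: the level is B3LYP-D3(BJ)/def2-SVP in the gas phase and the energies are given in electronic energy, unless something else is named; a barrier is counted from the minimum at the reactant end of the path. For the climb to the saddle point the calculation finds a barrier of 86.1 kcal/mol in electronic energy above the minimum at the reactant end of the path at B3LYP-D3(BJ)/def2-SVP in the gas phase. The product end of the path corresponds to a 75.7 kcal/mol reaction energy in electronic energy between the minima at the two ends of the path at B3LYP-D3(BJ)/def2-SVP in the gas phase. The nearest relative by name is this level without its dispersion term, taken as a single point on the optimised structures, and it yields a barrier of 85.6 kcal/mol in electronic energy above the minimum at the reactant end of the path at B3LYP/def2-SVP//B3LYP-D3(BJ)/def2-SVP in the gas phase. The same single points give a 75.1 kcal/mol reaction energy in electronic energy between the minima at the two ends of the path at B3LYP/def2-SVP//B3LYP-D3(BJ)/def2-SVP in the gas phase. As for the correction itself, at B3LYP-D3(BJ)/def2-SVP, in electronic energy, the D3(BJ) dispersion term moves the barrier, counted from the minimum at the reactant end of the path, by 0.5 kcal/mol, which counts as about the same. The remaining level differs in both parts of its name, and its single points lead to a barrier of 82.8 kcal/mol in electronic energy above the minimum at the reactant end of the path at ωB97M-V/def2-TZVP//B3LYP-D3(BJ)/def2-SVP in the gas phase. For the two ends of the path it returns a 70.6 kcal/mol reaction energy in electronic energy between the minima at the two ends of the path at ωB97M-V/def2-TZVP//B3LYP-D3(BJ)/def2-SVP in the gas phase. Set against the geometry's own level, going from B3LYP-D3(BJ)/def2-SVP to ωB97M-V/def2-TZVP//B3LYP-D3(BJ)/def2-SVP, in electronic energy in the gas phase, lowers the barrier, counted from the minimum at the reactant end of the path, by 3.2 kcal/mol.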